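`C[SiH2:9][CH2:5]/[CH:6]=[CH:4]/c1ccc(F)cc1>>C[SiH2:9][C@H:4](c1ccc(F)cc1)[CH:6]=[CH2:5]`

`CC(=O)O/[CH:4]=[CH:6]/[CH2:5][SiH2:9]C>>CC(=O)O[C@@H:4]([SiH2:9]C)[CH:6]=[CH2:5]`

Read from left to right, both reactions drawn here are of one class: each is a 1,3-silyl shift of an allylsilane.

What stays the same in both reactions is the silicon unit and the three-carbon chain that carries it. Si9 bears a methyl group and two hydrogens, and in each reactant it is bonded to the methylene carbon C5. C5 is joined to C6, and C6 is joined by a double bond to C4, which carries one hydrogen. The bond changes are common to the 4-fluorophenyl member and the acetoxy member: Si9-C4 forms and Si9-C5 breaks, while C5-C6 rises to a double bond and C6-C4 drops to a single bond. The one group that is changed sits directly on C4, an atom that gains a bond to silicon. In the 4-fluorophenyl member, C4 holds a benzene ring through one ring carbon, and fluorine stands on the ring carbon opposite that point of attachment. In the acetoxy member, C4 holds the single-bonded oxygen of an acetate ester, whose carbonyl carbon bears a methyl group. Each product is again an allylsilane: C4 is now a stereocentre bearing hydrogen, Si9, the changed group and a vinyl group made up of C6 and the terminal methylene carbon C5.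

All barriers here are electronic energies from one level, B3LYP-D3(BJ)/def2-SVP; for either member a barrier is the height above the reactant at its lowest located minimum; a gap is called only where it is larger than 1.0 kcal/mol; one set of geometries, from the gas phase, serves both media.

The barriers in the gas phase are 47.9 kcal/mol for the 4-fluorophenyl member and 56.2 kcal/mol for the acetoxy member: the two lie 8.3 kcal/mol apart, and the 4-fluorophenyl member has the lower barrier.

The 4-fluorophenyl member's barrier stands at 47.3 kcal/mol and the acetoxy member's at 56.2 kcal/mol in a conductor-like polarizable continuum model of toluene, a gap of 8.9 kcal/mol with the 4-fluorophenyl member as the lower.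

Between the gas phase and the conductor-like model of toluene the two barriers move by -0.6 kcal/mol (the 4-fluorophenyl member) and 0.0 kcal/mol (the acetoxy member); the gap, the acetoxy member's barrier less the 4-fluorophenyl member's, goes from +8.3 kcal/mol to +8.9 kcal/mol: a move of 0.6 kcal/mol.

Among 257 counted pairs that 198 reactions of the class form, the same change of medium moves a barrier by 0.6 kcal/mol in the median and a pair's gap by 0.2 kcal/mol, sizes without sign; eight of ten gaps move by 0.5 kcal/mol or less; the order that is called in the gas phase, in 166 pairs, stands in the conductor-like model of toluene in 162, is turned round in none and is too close to call in 4; the count takes in this pair too.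

With a further pair of the class in view, what the gap is in the gas phase serves as the estimate in the conductor-like model of toluene, and eight of ten stay within 0.5 kcal/mol of that; a barrier by itself moves by 0.6 kcal/mol in the median, at least twice as far as a gap (0.2 kcal/mol); what is counted is what the change of medium does to a pair's gap, not the error of the continuum model.

This pair's gap moves by 0.6 kcal/mol, beyond the allowance of 0.5 kcal/mol; the pair's order holds: the 4-fluorophenyl member has the lower barrier in the gas phase and in the conductor-like model of toluene.

How often such an estimate holds was counted on some computed cases of the class; for further cases it may hold less often.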